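`[CH:3]#[N+:6][CH2-:2].N#CC[CH:7]=[CH2:4]>>N#CC[C@H:7]1[CH:3]=[N:6][CH2:2][CH2:4]1`

`[CH:3]#[N+:6][CH2-:2].C[Si](C)(C)O[CH:7]=[CH2:4]>>C[Si](C)(C)O[C@@H:7]1[CH:3]=[N:6][CH2:2][CH2:4]1`

Each of the two reactions drawn here, read from left to right, is a 1,3-dipolar cycloaddition of a nitrile ylide to an alkene.

The cyanomethyl member and the trimethylsiloxy member share one partner, the parent nitrile ylide, whose chain runs from the terminal carbon C3 through the positively charged nitrogen N6 to the methylene carbon C2, which carries the formal negative charge. C3 bears one hydrogen and is triple-bonded to N6. The other partner in each reaction is a monosubstituted alkene, in which the terminal methylene carbon C4 is double-bonded to C7, and C7 bears one hydrogen and the substituent. In both reactions two bonds form, C3-C7 and C2-C4, and C7-C4 drops to a single bond. Neither reaction breaks a bond outright; the link between the ylide's terminal carbon and its nitrogen is drawn triple on the left and double on the right. The one group that is changed stands on C7, an atom that gains a bond: a cyanomethyl group, attached through its methylene carbon, in the cyanomethyl member, and a trimethylsiloxy group, attached through oxygen, in the trimethylsiloxy member. Each product is a five-membered ring of C7, C3, N6, C2 and C4, with a carbon-nitrogen double bond at C3 and the changed group on the neighbouring ring carbon C7, a stereocentre as drawn.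

Electronic energy and the level B3LYP-D3(BJ)/def2-SVP apply to every barrier here; both media use one set of geometries, optimised in the gas phase; a barrier means, for both members, the height above the separated molecules; at 1.0 kcal/mol or less a gap counts as too close to call. In the gas phase the barrier is 2.4 kcal/mol for the cyanomethyl member and 7.2 kcal/mol for the trimethylsiloxy member; the cyanomethyl member's is the lower by 4.8 kcal/mol. In a conductor-like polarizable continuum model of acetonitrile, the cyanomethyl member has a barrier of 5.4 kcal/mol and the trimethylsiloxy member one of 9.4 kcal/mol, a gap of 4.0 kcal/mol with the cyanomethyl member as the lower. The cyanomethyl member's barrier moves by +3.0 kcal/mol from the gas phase to the conductor-like model of acetonitrile, the trimethylsiloxy member's by +2.2 kcal/mol; taken as the trimethylsiloxy member's barrier less the cyanomethyl member's, the gap is +4.8 kcal/mol in the gas phase and +4.0 kcal/mol in the conductor-like model of acetonitrile, a move of 0.8 kcal/mol. With 84 pairs of 96 reactions of this class counted, a barrier's move has a median size of 1.9 kcal/mol, a gap's move one of 0.5 kcal/mol, and eight of ten gaps move by no more than 1.0 kcal/mol; the order that is called in the gas phase, in 57 pairs, stands in the conductor-like model of acetonitrile in 51, is turned round in none and is too close to call in 6; the class's count takes in this pair too. Should a further pair of this class come up, the gap in the conductor-like model of acetonitrile is estimated as the gap in the gas phase, plus or minus 1.0 kcal/mol in eight cases of ten; against a gap's 0.5 kcal/mol, a barrier's own median move is 1.9 kcal/mol: twice as much or more; none of these numbers says how accurate the continuum model is. The gap of this pair moves by 0.8 kcal/mol, which lies within the 1.0 kcal/mol that covers eight cases of ten; the cyanomethyl member has the lower barrier in the gas phase and in the conductor-like model of acetonitrile alike: the order holds.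

How often such an estimate holds was counted on some computed cases of the class; for further cases it may hold less often.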